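`CC[C:2](CC=O)([CH2:8]C)[S@:3](C)=[O:6]`

The bonds to be made and broken are H8-O6, H8-C8 and C2-S3, and all three stand in the drawing: `CC[C:2](CC=O)([CH2:8]C)[S@:3](C)=[O:6]>>CC/[C:2](CC=O)=[CH:8]/C.C[S:3][OH:6]`. As drawn, from left to right, this step is a sulfoxide syn elimination. The reactant `CC[C:2]([CH2:8]C)(CC=O)[S@:3](C)=[O:6]` is an open-chain aldehyde and a sulfoxide in one molecule. C2 carries four groups and no hydrogen: S3, a plain ethyl group, a second ethyl group whose methylene carbon is C8, and a methylene that leads to the aldehyde carbon. S3 carries C2, a methyl group and O6, with a double bond drawn to O6, and S3 is drawn as a stereocentre. C8 carries a methyl group and two hydrogens, of which H8 is one. H8 passes from C8 to O6, and S3 leaves C2. C2-C8 rises to a double bond. The product `C/[CH:8]=[C:2](/CC)CC=O` is an alkene aldehyde: C2 bears the ethyl group and the methylene of the aldehyde arm, C8 bears a methyl group and one hydrogen, and the methyl on C8 is drawn trans to the ethyl group on C2. The second product, `C[S:3][OH:6]`, is methanesulfenic acid: S3 bears the methyl group and a single bond to O6, and O6 bears the former H8. Electronic energies in the gas phase are used throughout; each reaction energy is taken between the separate, relaxed molecules of the two sides; both levels are run on one set of geometries, from B3LYP-D3(BJ)/def2-SVP. This step's reaction energy is 9.6 kcal/mol at B3LYP-D3(BJ)/def2-SVP and 14.5 kcal/mol at ωB97M-V/def2-TZVP, a shift of +4.9 kcal/mol. In this class, with 121 steps counted, shifts run from +4.6 kcal/mol to +7.3 kcal/mol in eight cases of ten, with a median of +6.0 kcal/mol; this step, not one of those counted, lies inside that span. With a further step of this class in hand, the reaction energy at ωB97M-V/def2-TZVP is estimated as the one at B3LYP-D3(BJ)/def2-SVP plus 6.0 kcal/mol, give or take 1.4 kcal/mol, as far as that span reaches from the median; what the margin covers is the shift's spread among the counted steps, not the error of either level. For this step the rule yields 9.6 kcal/mol plus 6.0 kcal/mol, that is 15.6 kcal/mol, where ωB97M-V/def2-TZVP gives 14.5 kcal/mol, a gap of 1.1 kcal/mol, inside the margin; the rule aside, 4.9 kcal/mol separates the value at B3LYP-D3(BJ)/def2-SVP from the value at ωB97M-V/def2-TZVP.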